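`O=C1CC[N+:6](=[CH2:9])[N-:8]1.CN(C)C(=O)[CH:4]=[CH2:5]>>CN(C)C(=O)[C@H:4]1[N:8]2C(=O)CC[N:6]2[CH2:9][CH2:5]1`

`O=C1CC[N+:6](=[CH2:9])[N-:8]1.CC(=O)N(C)[CH:4]=[CH2:5]>>CC(=O)N(C)[C@H:4]1[N:8]2C(=O)CC[N:6]2[CH2:9][CH2:5]1`

Taken from left to right as drawn, each of the two reactions is a 1,3-dipolar cycloaddition of an azomethine imine to an alkene.

Both members share the same azomethine imine on the left-hand side: a five-membered ring that holds a carbonyl group and two adjacent nitrogens, with an exocyclic methylene on one of them. In the labels, N6 carries the formal positive charge and the double bond to C9, and N8 carries the formal negative charge and is attached to the ring carbonyl carbon. The other left-hand molecule in each member is a monosubstituted alkene, with the terminal methylene C5 double-bonded to C4. The right-hand side of each member is one neutral molecule, in which two five-membered rings share a nitrogen-nitrogen bond. Two bonds form, the same two in both members: C9-C5 and N8-C4. C9-N6 drops to a single bond, C5-C4 drops to a single bond, and the formal charges on N6 and N8 are gone. The one group changed is the group on C4: the dimethylcarbamoyl member has a dimethylcarbamoyl group there, attached through its carbonyl carbon, and the acetyl(methyl)amino member has an acetyl(methyl)amino group, attached through its nitrogen. On both sides it sits directly on C4, an atom whose bonds change: on the left-hand side C4 is an alkene carbon, and on the right-hand side a ring carbon bonded to N8 and C5.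

A difference of 1.0 kcal/mol or less is too close to call; above that, the lower reaction energy is the more negative or less positive one; the structures of reactants and products were optimised once, at B3LYP-D3(BJ)/def2-SVP, and their harmonic frequencies come from that level too; what is compared throughout is the reaction energy at B3LYP-D3(BJ)/def2-SVP in the gas phase; for both members the reaction energy is taken between the separate, relaxed molecules of the two sides, right-hand side less left-hand side; zero-point correction means adding, for each molecule, the energy that its harmonic vibrations keep at absolute zero.

The reaction energies in electronic energy are -46.0 kcal/mol (the dimethylcarbamoyl member) and -41.3 kcal/mol (the acetyl(methyl)amino member), so that the dimethylcarbamoyl member lies 4.7 kcal/mol lower.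

In the zero-point-corrected energy the reaction energy of the dimethylcarbamoyl member is -40.7 kcal/mol and that of the acetyl(methyl)amino member -36.3 kcal/mol; the two differ by 4.4 kcal/mol, with the dimethylcarbamoyl member the lower.

The difference, the acetyl(methyl)amino member's reaction energy less the dimethylcarbamoyl member's, is what a formal exchange would cost or give: the acetyl(methyl)amino member's reaction forwards together with the dimethylcarbamoyl member's backwards.

The shifts from electronic energy to the zero-point-corrected energy are +5.3 kcal/mol (the dimethylcarbamoyl member) and +5.0 kcal/mol (the acetyl(methyl)amino member); with its sign, the difference is +4.7 kcal/mol before and +4.4 kcal/mol after the change, 0.3 kcal/mol apart.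

Within the class (288 counted pairs from 303 reactions), a pair's difference changes by a median of 0.2 kcal/mol, against 4.9 kcal/mol for a reaction energy alone, both as sizes; in eight pairs out of ten the change is 0.5 kcal/mol or less; for the 200 pairs that can be ranked in electronic energy, the ranking in the zero-point-corrected energy is the same in 184, reversed in none and too close to call in 16; the pairs counted for the class include this pair.

In the case of one more pair from this class, take the difference in the zero-point-corrected energy to be its value in electronic energy: within 0.5 kcal/mol of that value eight times out of ten; of the 200 ranked pairs the ranking survives in 184; one reaction energy alone shifts by 4.9 kcal/mol in the median, at least double the 0.2 kcal/mol of a difference; the counts compare one setting with the other and give no verdict on the harmonic treatment.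

Carried over unchanged, this pair's difference would be off by 0.3 kcal/mol, within the 0.5 kcal/mol allowed; the dimethylcarbamoyl member stays the lower member, in electronic energy and in the zero-point-corrected energy.

How often such an estimate holds was counted on some computed cases of the class; for further cases it may hold less often.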